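In `COC(=O)c1ccc([C@H:1]2[CH2:2][C:5](OC)=[N:6]2)cc1>>COC(=O)c1ccc(/[CH:1]=[N:6]/[C:5](OC)=[CH2:2])cc1`, a benzene ring sits on C1 and a methoxy group on C5, and the benzene ring carries a methyl ester group para to C1. The step drawn here, read from left to right, is a four-electron ring opening of a 1-azetine.

How is the ring built? Four atoms close it as drawn: C1, C2, C5 and N6, in that order around the ring. C1 is bonded to C2 and N6, and C5 is bonded to C2 and N6. The one double bond of the ring joins C5 and N6.

What does each ring atom carry? C1 is the one stereocentre of the molecule as drawn: beside its two ring bonds, it bears a hydrogen and the benzene ring. C2 is a methylene carbon, with two hydrogens and no other group. C5 bears the methoxy group and no hydrogen. N6 has its two ring bonds and no substituent.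

Which bonds change? One bond breaks: C2-C1, the ring bond between the methylene carbon and the carbon that bears the benzene ring. No bond forms between atoms that were apart. The other three changes are changes of order. C5-N6 drops to a single bond. C2-C5 rises to a double bond. N6-C1 rises to a double bond.

What is new in the product? The ring is gone, and an open chain runs from the benzene ring through C1, N6 and C5 to C2. C1 is no stereocentre any more, and the benzene ring and C5 are drawn trans across the new double bond to N6. The methoxy group now stands on a carbon-carbon double bond with C2 as its methylene end.

The geometries come from B3LYP-D3(BJ)/def2-SVP; the barriers, electronic energies in the gas phase, count from the reactant at its lowest located minimum. This step's barrier reads 28.9 kcal/mol at B3LYP/def2-SVP and 29.0 kcal/mol at B3LYP-D3(BJ)/def2-SVP, a move by +0.1 kcal/mol. Eight of ten of the 328 steps of its class computed alike show a move between -1.3 kcal/mol and +0.3 kcal/mol, with a median of -0.3 kcal/mol: this step lies inside that span. The class's median move, -0.3 kcal/mol, is small: what counts on a next step of this class computed alike is the allowance: the barrier at B3LYP/def2-SVP with the median added came within 1.0 kcal/mol of the barrier at B3LYP-D3(BJ)/def2-SVP in eight of ten or more of these steps. For this step the sum is 28.6 kcal/mol and the barrier at B3LYP-D3(BJ)/def2-SVP 29.0 kcal/mol: 0.4 kcal/mol apart, within the allowance.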